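In `CC(C)C[C@@H:4]([CH:1]=[CH2:9])[O:6][C:8](C)=[CH2:7]` the carbon C4 bears three things: an isobutyl group, the vinyl group made of C1 and C9, and the oxygen O6. On the other side of O6 stands C8, which carries a methyl group and the methylene end C7.

What must change to reach `CC(C)C/[CH:4]=[CH:1]/[CH2:9][CH2:7][C:8](C)=[O:6]`? C7-C9 forms and O6-C4 breaks. C8-O6 rises to a double bond and C4-C1 rises to a double bond, whereas C7-C8 drops to a single bond and C1-C9 drops to a single bond. The reacting atoms form a ring of six atoms at the transition state, in the chair shape.

How high should the climb be? The forecaster reasoned that the methyl group on the oxygen-bearing enol carbon should steady positive character growing there. It reasoned that the alkyl group on the carbon giving up oxygen should help the parting bond in the same way. The forecaster expected both effects to bring the barrier somewhat under that of the bare parent ether.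

And the energy of reaction? The forecaster reasoned that the trade of bonds should be strongly favourable. It expected further gain from an internal alkene in place of a terminal one and from a ketone in place of an aldehyde.

A convention comes before any energy: what follows is electronic energy at ωB97M-V/def2-TZVP on geometries from B3LYP-D3(BJ)/def2-SVP in the gas phase wherever nothing else is named, with each barrier counted from the reactant at its lowest located minimum.

For the chair saddle point the calculation finds a 30.9 kcal/mol barrier in electronic energy above the reactant at its lowest located minimum at ωB97M-V/def2-TZVP//B3LYP-D3(BJ)/def2-SVP in the gas phase. The blind forecast of 26.0 kcal/mol for the barrier in electronic energy above the reactant at its lowest located minimum at ωB97M-V/def2-TZVP//B3LYP-D3(BJ)/def2-SVP in the gas phase lies 4.9 kcal/mol under the calculated value.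

From where else can the count start? Taken from the other starting point, the same saddle point has a 25.8 kcal/mol barrier in electronic energy above the minimum at the reactant end of the path at ωB97M-V/def2-TZVP//B3LYP-D3(BJ)/def2-SVP in the gas phase.

What do other levels give on the same geometries? Side by side, the barrier in electronic energy above the reactant at its lowest located minimum in the gas phase, always with the saddle point and the minima on both sides as optimised at B3LYP-D3(BJ)/def2-SVP, comes to 25.4 kcal/mol at B3LYP-D3(BJ)/def2-SVP, 25.8 kcal/mol at B3LYP/6-31G(d), 27.9 kcal/mol at PBE0-D3(BJ)/def2-SVP and 30.9 kcal/mol at ωB97M-V/def2-TZVP. Against the geometry's own level, in electronic energy in the gas phase, the change from B3LYP-D3(BJ)/def2-SVP to B3LYP/6-31G(d)//B3LYP-D3(BJ)/def2-SVP moves the barrier, counted from the reactant at its lowest located minimum, by 0.4 kcal/mol, which counts as about the same. For the third functional, in electronic energy in the gas phase, the change from B3LYP-D3(BJ)/def2-SVP to PBE0-D3(BJ)/def2-SVP//B3LYP-D3(BJ)/def2-SVP raises the barrier, counted from the reactant at its lowest located minimum, by 2.5 kcal/mol.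

Now the two sides of the step: the computed result is a -19.5 kcal/mol reaction energy in electronic energy between the separate, relaxed molecules of the two sides at ωB97M-V/def2-TZVP//B3LYP-D3(BJ)/def2-SVP in the gas phase. The blind forecast of -20.0 kcal/mol for the reaction energy in electronic energy between the separate, relaxed molecules of the two sides at ωB97M-V/def2-TZVP//B3LYP-D3(BJ)/def2-SVP in the gas phase lies 0.5 kcal/mol under the calculated value and counts as a hit.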